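What does the single new bond in this step cost? The step as drawn is `O[C@H]1[C@@H](O[C@@H]([C@H]1O)CO)c1c2[n:4]c([nH]c(N)c2[nH]n1)=O.[CH2:5]([Br:8])C=C>>[C@@H]1(CO)[C@H]([C@@H](O)[C@@H](O1)c1n[nH]c2c(N)[nH]c(=O)[n+:4]([CH2:5]C=C)c12)O.[Br-:8]`. In kind, the step is a halide displacement at carbon by the ring nitrogen of a pyridine-type ring. Two bonds change: N4-C5 forms and C5-Br8 breaks. The substrate is a fused pair of rings, one six-membered and one five-membered. N4 is bonded to the carbonyl carbon and to a ring-fusion carbon, and it carries no hydrogen. The five-membered ring bears the sugar ring on the carbon next to that fusion carbon. C5 is a methylene carbon with bromine on one side and the vinyl group on the other. In the product N4 carries the allyl group and a formal positive charge, and Br8 stands apart as bromide.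

The optimised structures on either side have a C5-Br8 length of 1.97 Å at the start of the path and N4-C5 at 1.48 Å in the path's last minimum. How long are the two changing bonds at the transition state? The saddle point shows N4-C5 measuring 1.98 Å and C5-Br8 at 2.62 Å at the saddle. How far has each bond changed there? Here, GFN2-xTB supplied both the charges and the Wiberg bond orders. The same structure carries an N4-C5 bond order of 0.36 in the transition state and a C5-Br8 bond order of 0.40. Which way does charge move between the two partners? In the calculation, the substrate has given up charge at the saddle point, and the allyl bromide has taken up charge at the transition state.

OrbMol v2 (a neural network potential) produced both geometries and energies. Now to the energy: gas-phase electronic energy is meant, measured from the partners' complex, where nothing else is named. The calculation gives this step a 27.8 kcal/mol barrier. The path began from a single starting conformer. The potential was fitted to ωB97M-V/def2-TZVPD.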